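Start with what is drawn in `COc1ccc(/[CH:4]=[CH:8]/[CH2:6][O:9][C:7](=[NH:1])C(Cl)(Cl)Cl)cc1`. C4 carries the aryl ring, with the methoxy group para to the chain, and C4 is double-bonded to C8. C8 is bonded to C6, a methylene carbon, and C6 holds O9. O9 sits on C7, which also carries the trichloromethyl group and a double bond to N1, and N1 has one hydrogen. In `[CH2:6]=[CH:8][C@@H:4]([NH:1][C:7](=[O:9])C(Cl)(Cl)Cl)c1ccc(OC)cc1` the connections are different: C4 holds the aryl ring, a hydrogen, N1 and a vinyl group made of C8 and C6, while C7 is now an amide carbon, still with its trichloromethyl group.

So one bond forms, N1-C4, and one breaks, O9-C6. C7-O9 rises to a double bond, N1-C7 drops to a single bond, C6-C8 rises to a double bond and C8-C4 drops to a single bond.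

As drawn, from left to right, this step is a [3,3]-sigmatropic rearrangement of an allylic imidate to an amide (the Overman type).

In the calculation, the reacting atoms N1, C7, O9, C6, C8 and C4 form a ring of six atoms at the saddle point, a chair. That saddle point and the minima on both sides were optimised at B3LYP-D3(BJ)/def2-SVP in the gas phase, and each other level here is a single point on those geometries.

Open questions for these notes: how high is the saddle point above the reactant, what is the reaction energy, and how far do both numbers differ from level to level?

For the energies, what follows is electronic energy at B3LYP-D3(BJ)/def2-SVP in the gas phase wherever nothing else is named, with each barrier counted from the reactant at its lowest located minimum.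

The calculation places the saddle point at a 27.9 kcal/mol barrier in electronic energy above the reactant at its lowest located minimum at B3LYP-D3(BJ)/def2-SVP in the gas phase. For the two sides of the step it has a reaction energy of -15.8 kcal/mol in electronic energy between the separate, relaxed molecules of the two sides at B3LYP-D3(BJ)/def2-SVP in the gas phase.

Next, keep the functional and change the basis set. The saddle point now stands at a 25.5 kcal/mol barrier in electronic energy above the reactant at its lowest located minimum at B3LYP-D3(BJ)/6-31G(d)//B3LYP-D3(BJ)/def2-SVP in the gas phase. The two sides of the step come out with a reaction energy of -14.7 kcal/mol in electronic energy between the separate, relaxed molecules of the two sides at B3LYP-D3(BJ)/6-31G(d)//B3LYP-D3(BJ)/def2-SVP in the gas phase. In electronic energy in the gas phase, the change from B3LYP-D3(BJ)/def2-SVP to B3LYP-D3(BJ)/6-31G(d)//B3LYP-D3(BJ)/def2-SVP lowers the barrier, counted from the reactant at its lowest located minimum, by 2.4 kcal/mol.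

Now a new functional and a new basis set at once. Here the step has a 30.1 kcal/mol barrier in electronic energy above the reactant at its lowest located minimum at PBE0-D3(BJ)/def2-TZVP//B3LYP-D3(BJ)/def2-SVP in the gas phase. Its two sides are separated by a reaction energy of -15.3 kcal/mol in electronic energy between the separate, relaxed molecules of the two sides at PBE0-D3(BJ)/def2-TZVP//B3LYP-D3(BJ)/def2-SVP in the gas phase. In electronic energy in the gas phase, the change from B3LYP-D3(BJ)/def2-SVP to PBE0-D3(BJ)/def2-TZVP//B3LYP-D3(BJ)/def2-SVP raises the barrier, counted from the reactant at its lowest located minimum, by 2.2 kcal/mol.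

One single point remains. The saddle point stands at a 33.2 kcal/mol barrier in electronic energy above the reactant at its lowest located minimum at ωB97M-V/def2-TZVP//B3LYP-D3(BJ)/def2-SVP in the gas phase. For the two sides there is a reaction energy of -15.4 kcal/mol in electronic energy between the separate, relaxed molecules of the two sides at ωB97M-V/def2-TZVP//B3LYP-D3(BJ)/def2-SVP in the gas phase. In electronic energy in the gas phase, the change from B3LYP-D3(BJ)/def2-SVP to ωB97M-V/def2-TZVP//B3LYP-D3(BJ)/def2-SVP raises the barrier, counted from the reactant at its lowest located minimum, by 5.3 kcal/mol.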